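How high is the barrier of this step, and which of its numbers should I quote?

Let us start from the drawing: `C/[N+:1]([O-:5])=[CH:4]/c1ccccc1Cl.FC(F)(F)C[C:2]#[CH:8]>>C[N:1]1[O:5][CH:8]=[C:2](CC(F)(F)F)[C@@H:4]1c1ccccc1Cl`. C4 carries the chlorophenyl ring and one hydrogen, and it is double-bonded to N1. N1 bears a formal positive charge and holds a methyl group and O5, which bears a formal negative charge. In the alkyne, C2 carries the trifluoroethyl group and C8 is the terminal carbon with its hydrogen.

The step drawn here, read from left to right, is a 1,3-dipolar cycloaddition of a nitrone to an alkyne.

The two new bonds are C4-C2 and O5-C8, and they close a ring of five atoms. C4-N1 drops to a single bond, and C2-C8 drops from a triple to a double bond.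

Before any number, take the reasoning of a forecaster who saw only the structures. The forecaster reasoned that the linear alkyne must bend on the way up. It reasoned that the trifluoroethyl group should help by lowering the orbital energies of the alkyne. It thought that C4 would give up part of its aryl conjugation as it pyramidalized. The forecaster argued that trading two pi bonds for two new sigma bonds should be strongly exothermic. The forecaster reasoned that loss of the aryl conjugation and the weak nitrogen-oxygen bond in the ring should temper this.

Now for the numbers, with one convention: energies are given in electronic energy at ωB97M-V/def2-TZVP//B3LYP-D3(BJ)/def2-SVP in the gas phase and a barrier is counted from the separated molecules, unless something else is named. The saddle point stands at a barrier of 13.5 kcal/mol above the separated molecules, in electronic energy at ωB97M-V/def2-TZVP//B3LYP-D3(BJ)/def2-SVP in the gas phase. Concerning that climb, the blind forecast of 17.0 kcal/mol for the barrier in electronic energy above the separated molecules at ωB97M-V/def2-TZVP//B3LYP-D3(BJ)/def2-SVP in the gas phase proved 3.5 kcal/mol too high.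

Now go through the kinds of energy. The next one brings a barrier of 14.6 kcal/mol above the separated molecules, in electronic energy with zero-point energy at ωB97M-V/def2-TZVP//B3LYP-D3(BJ)/def2-SVP in the gas phase. The enthalpy of activation is the heat taken up at constant pressure in going from the starting molecules to the saddle point. Here the calculation has a barrier of 14.1 kcal/mol above the separated molecules, in enthalpy at ωB97M-V/def2-TZVP//B3LYP-D3(BJ)/def2-SVP in the gas phase. Free energy enters with a barrier of 28.1 kcal/mol above the separated molecules, in free energy (harmonic, 1 atm) at ωB97M-V/def2-TZVP//B3LYP-D3(BJ)/def2-SVP in the gas phase. A separate treatment of the low modes brings a barrier of 29.2 kcal/mol above the separated molecules, in free energy (low modes after Grimme, 1 atm) at ωB97M-V/def2-TZVP//B3LYP-D3(BJ)/def2-SVP in the gas phase. The standard state is one more choice, and it appears in a barrier of 26.2 kcal/mol above the separated molecules, in free energy (harmonic, 1 M) at ωB97M-V/def2-TZVP//B3LYP-D3(BJ)/def2-SVP in the gas phase. Its counterpart is a barrier of 27.3 kcal/mol above the separated molecules, in free energy (low modes after Grimme, 1 M) at ωB97M-V/def2-TZVP//B3LYP-D3(BJ)/def2-SVP in the gas phase.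

Next, ask where the count starts. The two partners also form a complex, a minimum at the reactant end of the path. From that minimum, the saddle point stands at a barrier of 21.3 kcal/mol above the complex of the two partners, in electronic energy at ωB97M-V/def2-TZVP//B3LYP-D3(BJ)/def2-SVP in the gas phase. The same zero also carries a barrier of 23.1 kcal/mol above the complex of the two partners, in free energy (low modes after Grimme, 1 atm) at ωB97M-V/def2-TZVP//B3LYP-D3(BJ)/def2-SVP in the gas phase.

Last comes where the step leads, the ring `CN1OC=C(CC(F)(F)F)[C@@H]1c1ccccc1Cl`. The step has a -36.7 kcal/mol reaction energy between the minima at the two ends of the path, in electronic energy at B3LYP-D3(BJ)/def2-SVP in the gas phase. It also has a -42.1 kcal/mol reaction energy between the minima at the two ends of the path, in electronic energy at ωB97M-V/def2-TZVP//B3LYP-D3(BJ)/def2-SVP in the gas phase. The calculation finds a -49.9 kcal/mol reaction energy between the separate, relaxed molecules of the two sides, in electronic energy at ωB97M-V/def2-TZVP//B3LYP-D3(BJ)/def2-SVP in the gas phase. The blind forecast of -42.0 kcal/mol for the reaction energy in electronic energy between the separate, relaxed molecules of the two sides at ωB97M-V/def2-TZVP//B3LYP-D3(BJ)/def2-SVP in the gas phase proved 7.9 kcal/mol too high.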